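Begin with what sits on the reacting atoms. Take the diene `C/[CH:4]=[CH:5]/[CH:7]=[CH2:1]`: C4 carries a methyl group, and C1 is a bare methylene end. Its partner is the aldehyde `c1cc(C[CH:2]=[O:9])ccn1`: C2 carries a methylene group that leads to a pyridine ring, and O9 is doubly bonded to C2 and carries nothing else.

What can these two molecules do? The carbon-oxygen double bond adds across the diene ends, C1 and C4, and two bonds form. There are two ways to pair the atoms. In the pair called meta, C1-C2 and C4-O9 form, as in `C/[CH:4]=[CH:5]/[CH:7]=[CH2:1].c1cc(C[CH:2]=[O:9])ccn1>>C[C@H:4]1[CH:5]=[CH:7][CH2:1][C@@H:2](Cc2ccncc2)[O:9]1`. In the pair called ortho, C4-C2 and C1-O9 form, as in `C/[CH:4]=[CH:5]/[CH:7]=[CH2:1].c1cc(C[CH:2]=[O:9])ccn1>>C[C@@H:4]1[CH:5]=[CH:7][CH2:1][O:9][C@H:2]1Cc1ccncc1`. Each pairing goes by two names, endo and exo, which gives four paths from the same molecules: endo meta, exo meta, endo ortho and exo ortho. On every path the reacting atoms form a ring of six atoms at the transition state. In the meta drawing, C7-C5 rises to a double bond, while C1-C7, C5-C4 and C2-O9 drop to single bonds.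

What might one expect from the structures alone? The forecaster reasoned that the methyl group on C4 would push electron density through the diene. It expected C1 to be the nucleophilic end and C2 the electrophilic end. The forecaster thought that C1 reaching toward C2 would give the best match of charge and orbitals, and that the meta pair should have the lower barriers. The ortho pair would have to bond the less nucleophilic C4 to C2, and it would set the methyl group beside the arm on C2. The forecaster argued that the arm on C2 would offer no conjugating orbital, and that endo should gain little from it. The forecaster expected that exo would come in below endo within each pair. The forecaster judged that the exo meta path would have the lowest barrier, with the endo meta path next, then the exo ortho path and the endo ortho path.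

The level is ωB97M-V/def2-TZVP//B3LYP-D3(BJ)/def2-SVP in the gas phase, the energies are given in electronic energy and a barrier is counted from the separated molecules, unless something else is named. On the order of the four, the blind forecast that the barriers would rise in the order the exo meta path, the endo meta path, the exo ortho path and the endo ortho path does not hold: in rising order of the barrier in electronic energy above the separated molecules at ωB97M-V/def2-TZVP//B3LYP-D3(BJ)/def2-SVP in the gas phase: the endo meta path, 19.8 kcal/mol, and the exo meta path, 20.7 kcal/mol, about the same; the endo ortho path, 23.9 kcal/mol; the exo ortho path, 25.6 kcal/mol.

Start with the meta pair: the barrier in electronic energy above the separated molecules at ωB97M-V/def2-TZVP//B3LYP-D3(BJ)/def2-SVP in the gas phase of the exo meta path and that of the endo meta path lie 0.9 kcal/mol apart, which counts as about the same. The endo meta path and the exo meta path lie too close to name a winner. Within the endo members, the barrier in electronic energy above the separated molecules at ωB97M-V/def2-TZVP//B3LYP-D3(BJ)/def2-SVP in the gas phase of the endo meta path lies 4.1 kcal/mol below that of the endo ortho path. The four barriers have between them a range of 5.8 kcal/mol between the lowest and the highest value of the barrier in electronic energy above the separated molecules at ωB97M-V/def2-TZVP//B3LYP-D3(BJ)/def2-SVP in the gas phase in the series.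

How far have the two new bonds come at each saddle point? By bond order is meant the Wiberg bond order in the IAO basis, at B3LYP-D3(BJ)/def2-SVP. Take the endo meta path: C1-C2 has covered 52% of the way to its product bond order at the transition state of the endo meta path, and C4-O9 has covered 31% of the way to its product bond order. C1-C2 is further along than C4-O9 at the transition state of the endo meta path. What of its partner with the same new bonds? C1-C2 has covered 49% of the way to its product bond order at the transition state of the exo meta path, and C4-O9 has covered 33% of the way to its product bond order. And the ortho pair? On average the two forming bonds stand at 43% of their change in bond order at the transition state of the endo ortho path, and on average the two forming bonds stand at 43% of their change in bond order at the transition state of the exo ortho path.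

How evenly do the two bonds share the change? In rising order of the synchronicity at the transition state: the endo meta path, 0.74; the exo meta path, 0.80; the endo ortho path, 0.88, and the exo ortho path, 0.91, about the same. Where does each saddle point sit along its path? The transition state is central in all four paths.

Now look at the two ends of the reaction: in rising order of the reaction energy in electronic energy between the separate, relaxed molecules of the two sides at ωB97M-V/def2-TZVP//B3LYP-D3(BJ)/def2-SVP in the gas phase: the endo meta path, -30.7 kcal/mol, and the exo meta path, -29.7 kcal/mol, about the same; the exo ortho path, -27.7 kcal/mol, and the endo ortho path, -27.5 kcal/mol, about the same.

Does the reaction energy go along with the barrier here?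

Among the four paths, in every pair that differs in both, the lower barrier in electronic energy above the separated molecules at ωB97M-V/def2-TZVP//B3LYP-D3(BJ)/def2-SVP in the gas phase goes with the lower reaction energy between the separate, relaxed molecules of the two sides; in one further pair the barrier differs though the reaction energy does not.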